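`COCc1ccc([C:2]#[N+:5][S-:4])cc1.Cl[C:1]#[CH:8]`

C2-C1 and S4-C8: these are the two bonds you have to make, and you find them in `COCc1ccc([C:2]#[N+:5][S-:4])cc1.Cl[C:1]#[CH:8]>>COCc1ccc(-[c:2]2[n:5][s:4][cH:8][c:1]2Cl)cc1`. As drawn, from left to right, this step is a 1,3-dipolar cycloaddition of a nitrile sulfide to an alkyne.

What have you got on the left? One molecule is `COCc1ccc([C:2]#[N+:5][S-:4])cc1`. Read it from the far end: a methoxymethyl group, one methyl, one oxygen and one methylene in a chain, stands on a benzene ring. Para to that group, on the same ring, stands C2. C2 carries a triple bond to N5, N5 carries the formal plus charge, and N5 is bonded to S4, which carries the formal minus charge. S4 has no other neighbour. So the chain of C2, N5 and S4 is open, with C2 and S4 as its two ends.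

The other molecule is `[CH:8]#[C:1]Cl`, two carbons joined by a triple bond. C1 carries the chlorine, C8 carries the hydrogen, and neither has any further substituent.

Which end bonds to which? As drawn, C2 bonds to C1, the carbon with the chlorine, and S4 bonds to C8, the carbon with the hydrogen. Does anything break? No bond breaks in this step, and N5 and S4 stay bonded to each other. What becomes of the two triple bonds? C2-N5 and C1-C8 are both drawn triple on the left; on the right, each is a bond inside the new ring. The benzene ring and the methoxymethyl group have no bond among the changes.

What is new on the right is a five-membered ring of C2, N5, S4, C8 and C1, with both formal charges gone. In it C2 bears the benzene ring, C1 the chlorine and C8 the hydrogen.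

B3LYP-D3(BJ)/def2-SVP, gas phase, for energies, geometries and harmonic frequencies alike; in this class two molecules meet at the saddle point, and both barriers count from the separated molecules. The energy that vibrations keep at absolute zero, the zero-point energy, differs between starting point and saddle point: that difference is added. The barrier goes from 8.5 kcal/mol in electronic energy to 8.8 kcal/mol with zero-point energy: by +0.3 kcal/mol. In the 337 reactions counted for this class the median correction is +0.5 kcal/mol, four in five from +0.3 kcal/mol to +0.8 kcal/mol. A margin of 0.3 kcal/mol around the electronic barrier plus 0.5 kcal/mol took in at least four in five of these reactions: keep it for a further reaction. For this reaction the sum is 9.0 kcal/mol, the computed barrier 8.8 kcal/mol: a gap of 0.2 kcal/mol, inside the margin.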